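Question: in the step `O=[c:6]1[o:1][c:2](-c2cccc(C(F)(F)F)c2)[n:7][s:5]1>>O=[C:6]=[O:1].FC(F)(F)c1cccc([C:2]#[N+:7][S-:5])c1`, what is each molecule, which bonds between the labelled atoms are gone or new on the product side, and where does the step stand in its class?

C2 bears an aryl ring, and that ring carries a trifluoromethyl group meta to C2; C6 bears a carbonyl oxygen outside the ring. The step drawn here, read from left to right, is a loss of carbon dioxide from a 1,3,4-oxathiazol-2-one to a nitrile sulfide.

The reactant is a five-membered ring of C6, O1, C2, N7 and S5. In a Kekulé drawing of it, C2 is doubly bonded to N7, O1 links C2 to C6, and S5 links N7 to C6. The product side holds two separate molecules. One is carbon dioxide, built from C6, O1 and the carbonyl oxygen. The other is the nitrile sulfide, an open chain running from the aryl ring through C2 and N7 to S5.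

Two bonds break: C2-O1 and S5-C6. The ring opens at these two places, and no pair of atoms unconnected in the reactant is bonded on the product side. C6-O1 rises to a double bond, which gives C6 two double bonds to oxygen. C2-N7 is drawn as a triple bond on the product side, where the ring has a double bond. The reactant carries no formal charges, whereas the nitrile sulfide has a formal positive charge on N7 and a formal negative charge on S5. S5 is a terminal atom, bonded to N7 alone.

One set of geometries, optimised at B3LYP-D3(BJ)/def2-SVP, serves both levels; the energies are electronic, in the gas phase; reaction energies are differences between the separate, relaxed molecules of the two sides. For this step the calculation gives a reaction energy of 15.0 kcal/mol at B3LYP-D3(BJ)/def2-SVP and of 22.6 kcal/mol at ωB97M-V/def2-TZVP; that is a shift of +7.6 kcal/mol. Over 261 counted steps of this class, the median shift is +7.5 kcal/mol and eight of ten fall between +6.1 kcal/mol and +9.0 kcal/mol; this step is among those counted and lies inside that span. With a further step of this class in hand, the estimate of the reaction energy at ωB97M-V/def2-TZVP is the value at B3LYP-D3(BJ)/def2-SVP plus 7.5 kcal/mol; the margin is 1.5 kcal/mol (how far the span above reaches from its median); it is the shift's spread that the margin measures: how near either level comes to the true value is another matter. Worked on this step, 15.0 kcal/mol plus 7.5 kcal/mol makes 22.5 kcal/mol; the value computed at ωB97M-V/def2-TZVP is 22.6 kcal/mol, a gap of 0.1 kcal/mol, inside the margin.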